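The forecaster could see the drawn structures, the list of bonds that change, the level of theory and the medium; no energy, no distance and no bond order of the calculation was available to it. The reactant is `N/C=C(/O)N(N)C=O` and the product is `N/N=C(\O)C(N)C=O`, and the labelled reaction is `N/[CH:4]=[C:8](/O)[N:9](N)[CH:7]=O>>N[CH:4]([CH:7]=O)/[C:8](O)=[N:9]/N`. Read from these drawings, the step moves a formyl group from nitrogen to carbon within one molecule. C7-N9 breaks and C4-C7 forms. In the drawn structures C4-C8 drops to a single bond. C8-N9 rises to a double bond. The amino groups on C4 and N9 and the hydroxyl group on C8 keep their bonds on both sides of the arrow. At the transition state the reacting atoms C4, C8, N9 and C7 form a ring of four atoms.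

From this alone the forecaster reasoned toward a barrier. It thought that the amino group on C4 and the hydroxyl group on C8 would push electron density toward C4 (mistakenly in the case of the amino group, which pushes it toward C8), and that the carbonyl oxygen on C7 would make that carbon the receiving partner. The forecaster argued that this arrangement should ease the shift. Against this, it reasoned that a small cyclic transition state would be costly, and that the migrating carbon would have to be partly bonded to two atoms at once with its carbonyl group twisted away from N9. The forecaster concluded that the cost would stay considerable. On the energy balance, the forecaster judged that what the formyl nitrogen gives up would be partly repaid by the new carbon-nitrogen double bond, and it inferred that the transition state should lie close to midway along the path. For the geometry, the forecaster expected the breaking bond to nitrogen to be somewhat shorter than the forming carbon-carbon bond, reasoning that bonds to nitrogen should be shorter and that the breaking bond would not yet be stretched to its full extent.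

The geometry of the saddle point comes before any energy. The bond that forms ends as a C4-C7 distance of 1.53 Å at the product end of the path, and the optimised saddle point has a C4-C7 distance of 2.01 Å at the transition state. For this distance, the forecast of 2.05 Å for C4-C7 was 0.04 Å too long, which counts as a hit. The bond that breaks starts as a C7-N9 distance of 1.37 Å at the reactant end of the path, and in the calculation the saddle point shows a C7-N9 distance of 1.53 Å at the transition state. The forecast of 1.90 Å for C7-N9 was 0.37 Å too long.

The energy of the step needs a convention: barriers are counted from the minimum at the reactant end of the path; unless something else is named they are given in electronic energy, in the gas phase, at ωB97M-V/def2-TZVP//B3LYP-D3(BJ)/def2-SVP. The climb from `N/C=C(/O)N(N)C=O` to the four-membered saddle point comes out as a barrier of 42.9 kcal/mol in electronic energy above the minimum at the reactant end of the path at ωB97M-V/def2-TZVP//B3LYP-D3(BJ)/def2-SVP in the gas phase. Set against this figure, the blind forecast of 39.0 kcal/mol for the barrier in electronic energy above the minimum at the reactant end of the path at ωB97M-V/def2-TZVP//B3LYP-D3(BJ)/def2-SVP in the gas phase was 3.9 kcal/mol too low. The two minima are linked by a reaction energy in electronic energy between the minima at the two ends of the path at ωB97M-V/def2-TZVP//B3LYP-D3(BJ)/def2-SVP in the gas phase that comes to -1.4 kcal/mol.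

What remains is the question of where on the path the saddle point stands, and this is a matter of bond orders. A word on definitions: the bond orders are of Wiberg's kind, in the IAO basis and the charges are IAO charges, at B3LYP-D3(BJ)/def2-SVP. The computed structure has a bond order of 0.49 for C4-C7 at the transition state and a bond order of 0.80 for C7-N9. Expressed as progress, C4-C7 has covered 51% of the way to its product bond order, while C7-N9 has covered 34% of the way to its product bond order. The two bonds that only change their order stand at a bond order of 1.42 for C8-N9 and a bond order of 1.12 for C4-C8. On average the two forming and breaking bonds stand at 42% of their change in bond order. As to the position of the transition state, the blind forecast that the transition state would be central holds: the saddle point is central.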